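`CC1=[N:6][CH:1](C)[CH2:4]CO1`

Bonds to make and bonds to break, at C1, C4, H1 and N6: that is your task in this step, `CC1=[N:6][CH:1](C)[CH2:4]CO1>>CC(OC[CH3:4])=[N+:6]=[C-:1]C`. The bonds that change in this step: a carbon-hydrogen bond forms, a carbon-carbon bond breaks, a carbon-hydrogen bond breaks and a carbon-nitrogen single bond becomes a double bond; the members of its class, steps that start from one molecule, drawn from two public data sets and recomputed here, share this pattern. In the steps of one class the same bonds change and the same ones share an atom; the members have at most 10 non-hydrogen atoms.

What do you start from? One molecule, a six-membered ring of four carbons, one nitrogen and one oxygen. Go round it from the oxygen: you meet a ring carbon that bears a methyl group and is double-bonded to N6, then C1, then C4, then a further methylene carbon bonded back to the oxygen. What sits at C1? A methyl group, H1, N6 and C4. C4 is a methylene carbon.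

Now the changes, all in the same step. C1-H1 breaks and C4-H1 forms. C1-C4 breaks, which opens the drawn ring. C1-N6 rises to a double bond. At the saddle point, three of the four named atoms form a ring, and the other labelled atom lies outside it.

What is new in the product? It is an open chain. C4 is now a methyl carbon holding the former H1, the end of an ethoxy group. N6 bears two double bonds and a formal positive charge. C1 bears a methyl group, no hydrogen and a formal negative charge.

The two barriers are taken from the minimum at the reactant end of the path; one level serves throughout, B3LYP-D3(BJ)/def2-SVP in the gas phase, for geometries and harmonic frequencies too; in this class one molecule passes through the saddle point. A barrier with zero-point energy is the electronic barrier plus the change in the energy that vibrations retain at absolute zero. This step's barrier is 76.1 kcal/mol in electronic energy and 70.4 kcal/mol with zero-point energy: a correction of -5.7 kcal/mol. 89 steps counted for the class: a median correction of -5.0 kcal/mol, four in five between -5.6 kcal/mol and -4.2 kcal/mol; this step's correction lies under that range. To estimate a further step of this class, take 5.0 kcal/mol off its electronic barrier and expect to be within 0.8 kcal/mol, as for at least four in five counted steps. Here: 71.1 kcal/mol with the median correction, 70.4 kcal/mol by the calculation: 0.7 kcal/mol apart, inside the margin; the margin is the longer of that range's two sides from the median, so a step beyond the end nearer the median can still lie inside it. This step's electronic barrier is better taken from ωB97M-V/def2-TZVP, which on the same geometries gives 84.8 kcal/mol.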